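`COCC[N+:6]([B-:3](F)(F)[CH2:8][CH:7]=[CH2:4])=[CH2:2]>>COCC[N:6]([B:3](F)F)[CH2:2][CH2:4][CH:7]=[CH2:8]`

`F[B-:3](F)([CH2:8][CH:7]=[CH2:4])[N+:6](Cc1ccco1)=[CH2:2]>>F[B:3](F)[N:6](Cc1ccco1)[CH2:2][CH2:4][CH:7]=[CH2:8]`

Each of the two reactions drawn here, read from left to right, is a transfer of the allyl group from boron to the imine carbon within the adduct of an allylborane with an imine, over a ring of six, giving an aminoborane.

One group is swapped between the two structures: the methoxymethyl member carries a methoxymethyl group where the 2-furyl member carries a 2-furyl ring, a ring of five atoms with one oxygen. In both members that group hangs on an unlabelled methylene carbon, and this methylene is bonded to N6. The group therefore stands further off, with the methylene between it and N6. N6 has the same three neighbours on both sides of the arrow: B3, C2 and that methylene.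

Each starting molecule is an adduct, with a positive formal charge on the imine nitrogen N6 and a negative one on the boron B3. B3 carries two fluorines and an allyl group, bound through C8, with its double bond at C4-C7. C2 is a methylene end, double-bonded to N6. In the reaction the new bond C4-C2 forms and C8-B3 breaks. C4-C7 drops to a single bond, C7-C8 rises to a double bond, and N6-C2 drops to a single bond. Each product is an uncharged molecule in which N6 bears B3 with its two fluorines, the side chain with the swapped group, and a chain of four carbons running C2, C4, C7, C8.

Every barrier below is computed at B3LYP-D3(BJ)/def2-SVP in the gas phase; either member's barrier starts from the reactant at its lowest located minimum; a gap is called only where it is larger than 1.0 kcal/mol; the geometries come from B3LYP-D3(BJ)/def2-SVP for both kinds of energy, the harmonic frequencies from the same level; 298.15 K and 1 atm, ideal gas, are the conditions of the free energies.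

In electronic energy the calculation gives 5.9 kcal/mol for the methoxymethyl member and 5.0 kcal/mol for the 2-furyl member: 0.9 kcal/mol apart, and so too close to call.

The barriers in free energy are 7.7 kcal/mol for the methoxymethyl member and 6.6 kcal/mol for the 2-furyl member: the 2-furyl member has the lower barrier, by 1.1 kcal/mol.

Between electronic energy and free energy the two barriers move by +1.8 kcal/mol (the methoxymethyl member) and +1.6 kcal/mol (the 2-furyl member); taken as the 2-furyl member's barrier less the methoxymethyl member's, the gap is -0.9 kcal/mol in electronic energy and -1.1 kcal/mol in free energy, a move of 0.2 kcal/mol.

For the 182 pairs counted in this class, which 134 reactions make up, a barrier's move has a median size of 1.6 kcal/mol, a gap's move one of 0.3 kcal/mol, and eight of ten gaps move by no more than 0.6 kcal/mol; taken over the 117 pairs whose gap is called in electronic energy: the same order in free energy in 106, the other order in none, too close to call in 11; this pair is among those counted.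

Should a further pair of this class come up, the gap in free energy is estimated as the gap in electronic energy, plus or minus 0.6 kcal/mol in eight cases of ten; a barrier by itself moves by 1.6 kcal/mol in the median, at least twice as far as a gap (0.3 kcal/mol); what is counted is what the change of the kind of energy does to a pair's gap, not the error of the harmonic treatment.

Here the gap moves by 0.2 kcal/mol, which is within the allowance of 0.6 kcal/mol; too close to call in electronic energy, the pair's order is called in free energy: the 2-furyl member has the lower barrier.

How often such an estimate holds was counted on some computed cases of the class; for further cases it may hold less often.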